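In `O=[c:7]1[o:4][n:6][c:2](-[c:3]2ccccc2C(F)F)[o:5]1>>O=[C:7]=[O:4].FC(F)c1cccc[c:3]1[N:6]=[C:2]=[O:5]`, C2 carries a benzene ring through the ring carbon C3, and the ring carbon next to C3 carries a difluoromethyl group. C7 carries a carbonyl oxygen, while N6, O4 and O5 carry no group at all.

The step drawn here, read from left to right, is a loss of carbon dioxide from a dioxazolone to an isocyanate (the Lossen type).

What does the starting molecule look like? In `O=[c:7]1[o:4][n:6][c:2](-[c:3]2ccccc2C(F)F)[o:5]1`, a five-membered ring of two carbons, two oxygens and one nitrogen runs in the sequence C7, O4, N6, C2, O5, and O5 closes the ring to C7. C7 stands between the two ring oxygens. C2 stands between N6 and O5. The nitrogen N6 and the oxygen O4 are direct neighbours in the ring.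

Which ring bonds are lost? N6-O4 breaks, and C7-O5 breaks. These two cuts divide the five-membered ring into two fragments: C7 with O4 and its carbonyl oxygen, and the chain N6, C2, O5.

What becomes of the benzene ring? C3-C2 breaks, and C3-N6 forms as the one new bond between heavy atoms of the drawn structures. The six-membered benzene ring changes its point of attachment from C2 to N6. Its difluoromethyl group, with two fluorines and a hydrogen, has the same bonds on both sides of the arrow.

What do the two fragments become? O4-C7 rises to a double bond, and with the carbonyl oxygen on C7 this gives `O=[C:7]=[O:4]`. C2-O5 rises to a double bond, and in `[O:5]=[C:2]=[N:6][c:3]1ccccc1C(F)F` C2 now bears only N6 and O5, each by a double bond, while N6 bears C3 in place of O4.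

In this class one molecule passes through the saddle point; level, geometries and harmonic frequencies: B3LYP-D3(BJ)/def2-SVP; an ideal gas, 298.15 K, 1 atm; barriers count from the reactant at its lowest located minimum. A Gibbs free energy of activation adds to the electronic barrier the changes in zero-point energy, thermal enthalpy and, times minus the temperature, entropy. A correction of -4.3 kcal/mol leads from 40.1 kcal/mol in electronic energy to 35.8 kcal/mol in free energy. One molecule keeps its translation and nearly all its rotation: the entropy term alone comes to -1.8 kcal/mol. 233 reactions counted for the class: a median correction of -4.2 kcal/mol, four in five between -4.8 kcal/mol and -3.7 kcal/mol; here it lies inside that range. What to try on a further reaction of the class: take off 4.2 kcal/mol, allow a margin of 0.6 kcal/mol; at least four cases in five stayed inside that. Here: 40.1 kcal/mol less 4.2 kcal/mol leaves 35.9 kcal/mol, against 35.8 kcal/mol computed: 0.1 kcal/mol apart, inside the margin.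

How often such an estimate holds was counted on some computed cases of the class; for further cases it may hold less often.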